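`[Rh+2:5]<-1<-2<-3<-4([O:6]C(=[O:2])C)(<-[cH]5[cH]1[cH]2[cH-]4[cH]35)<-[n:1]1cnc2c(ccs2)c1-c1ccc(c[cH:3]1)OC>>[Rh+2:5]1<-2<-3<-4<-5(<-[cH]6[cH]5[cH]4[cH-]3[cH]26)(<-[n:1]2cnc3sccc3c2-c2[c:3]1cc(cc2)OC)<-[O:6]=C([OH:2])C`

From the methoxy group, the drawing walks around the aryl ring, past one ring carbon to C3, which carries H3, and on to the ring carbon bearing the fused thienopyrimidine, whose ring nitrogen N1 sits on Rh5. An arrow shows a ligand atom that lends electrons to the metal, and neighbouring carbons with arrows are held side-on as one unit. The ligands of Rh5 at the start include cyclopentadienyl and acetate. The acetate sits on Rh5 through O6, and its carbonyl oxygen O2 stands free. A neural network potential named OrbMol v2 provided both geometries and energies. At the start C3 is within reach of Rh5, a contact that is not drawn. In the drawing Rh5-C3 and H3-O2 form while C3-H3 breaks. In the end structure, C3 and N1 share a five-membered ring with Rh5, and acetic acid stays on the metal through O6, with the former H3 now on O2. The step is a carbon-hydrogen cleavage at rhodium in which a bound carboxylate takes the hydrogen. The system carries a single positive charge, and the counterion was left out. This is one step of the cycle, from a complex taken as already formed. Opening the carboxylate chelate comes before this step and is not in the barrier.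

The blind forecast saw the structures, the kind of step and a remark on the starting form, and no number. It took the metal for a cationic half-sandwich centre, electrophilic and uncrowded under its unsubstituted ring, with the ring nitrogen holding the aryl group near enough that much of the cost of approach had been paid in the starting minimum. It saw O2 poised to take H3 in one compact, concerted transfer, with the metal as electrophile and the carboxylate as internal base, and it judged the barrier small, helped by the cationic charge and the gas phase. It gave the methoxy group, para to the carbon bearing the heterocycle and meta to C3, little say in the barrier. It weighed the new bond from Rh5 to C3 and the new metal-containing ring against the loss of the anionic acetate donor, and it settled on a modest release of energy. At the saddle point it pictured the bond from Rh5 to C3 well advanced, the bond from C3 to H3 much stretched, and the proton about midway between C3 and O2.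

The calculation gives the geometry first. Rh5-C3 goes from 2.54 Å through 2.21 Å in the transition structure to 2.01 Å. The guess for Rh5-C3 at the saddle, 2.14 Å, ended up 0.07 Å too short. In the reactant form C3-H3 is 1.09 Å, at the transition state 1.28 Å. For C3-H3 in the transition state the guess was 1.34 Å, 0.06 Å too long. H3-O2 moves from 1.40 Å in the transition state to 0.98 Å in the product form. The angle C3-H3-O2 is 164° in the transition structure. Around the metal, in the reactant form Rh5-N1 is 2.08 Å, at the saddle point 2.07 Å, in the product form 2.07 Å. In the reactant form Rh5-O6 is 2.01 Å, at the transition state 2.06 Å, in the product form 2.14 Å. At the saddle point the angle N1-Rh5-C3 is 77°, in the product form 79°. At the transition state the angle O6-Rh5-C3 comes to 102°.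

The energies follow. OrbMol v2 approximates ωB97M-V/def2-TZVPD, and a small network trained at this level on like steps corrected the electronic energies. Electronic energies hold no zero-point energy, and a hydrogen moves in this step. Gas-phase electronic energy is meant, measured from the first minimum. The profile gives a barrier that comes to 3.5 kcal/mol and 20.6 kcal/mol for the reverse step. The path started from one initial conformer. The guess of 8.0 kcal/mol for the barrier was 4.5 kcal/mol too high. The end lies 17.1 kcal/mol below the start. On end minus start the forecaster gave -4.0 kcal/mol, which is 13.1 kcal/mol too high.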